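Two carbons and the oxygens bonded to them react here, and the groups on them stand in the drawing: `C[C@@H:7](c1ncco1)[OH:9].CC(C)[CH:5]=[O:6]>>C[C:7](c1ncco1)=[O:9].CC(C)[CH2:5][OH:6]`. The step drawn here, read from left to right, is an uncatalysed transfer of two hydrogens from an alcohol to a carbonyl group. In the alcohol `C[C@H:7]([OH:9])c1ncco1`, the reacting carbon C7 is bonded to a methyl group, to an oxazole ring, to the hydroxyl oxygen O9 and to the hydrogen H7, and O9 bears the hydrogen H9. That oxazole has five ring atoms, among them one nitrogen and one oxygen, and it is attached through the carbon lying between these two. C7 is a stereocentre, drawn with one configuration. The carbonyl partner is the aldehyde `CC(C)[CH:5]=[O:6]`, which has neither a ring nor a stereocentre. Its reacting carbon C5 bears an isopropyl group and one hydrogen, and it is joined by a double bond to O6. Both molecules are drawn neutral. Four bonds to hydrogen are involved. At the carbons, H7-C7 breaks and H7-C5 forms; at the oxygens, O9-H9 breaks and H9-O6 forms. In the same step, C7-O9 rises to a double bond and C5-O6 drops to a single bond. No bond of the oxazole ring stands among those that change, and no bond between two carbons does either. New in the ketone `C[C:7](=[O:9])c1ncco1` is the double bond C7-O9, and C7 is a stereocentre no longer. New in the alcohol `CC(C)[CH2:5][OH:6]` are the bonds H7-C5 and H9-O6: C5 now bears two hydrogens, and O6 bears the former H9. On geometries from B3LYP-D3(BJ)/def2-SVP throughout: electronic energies in the gas phase, with barriers from the separated molecules. The barrier of this step: 25.3 kcal/mol at B3LYP/def2-SVP; 18.5 kcal/mol at B3LYP-D3(BJ)/def2-SVP; the move, -6.8 kcal/mol. That move has a median of -5.2 kcal/mol in its class (75 steps computed alike) and runs from -6.8 kcal/mol to -4.2 kcal/mol in eight of ten: this step lies at the lower edge of that span. What to allow for on a next step of this class computed alike: 1.6 kcal/mol around the barrier at B3LYP/def2-SVP with the class's median added, as in eight of ten or more of these steps. For this step the sum is 20.1 kcal/mol and the barrier at B3LYP-D3(BJ)/def2-SVP 18.5 kcal/mol: 1.6 kcal/mol apart, within the allowance; taken as it is, the barrier at B3LYP/def2-SVP misses that at B3LYP-D3(BJ)/def2-SVP by 6.8 kcal/mol; this step is one of the 75 steps counted. With the geometries unchanged, a better level, ωB97M-V/def2-TZVP, gives this step a barrier of 28.1 kcal/mol.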